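Note to self, reading the drawing `C[Si](C)(C)C[n:9]1[n:1][c:8](C)[o:2][c:7]1=O>>C[Si](C)(C)C[N-:9][N+:1]#[C:8]C.O=[C:7]=[O:2]` for what sits at the reacting atoms: N9 carries a methylene bearing a trimethylsilyl group, C8 carries a methyl group, and C7 carries a carbonyl oxygen outside the ring. The step drawn here, read from left to right, is a loss of carbon dioxide from a 1,3,4-oxadiazol-2(3H)-one to a nitrile imine.

The reactant is one neutral molecule built on a five-membered ring of two nitrogens, two carbons and one oxygen. Inside that ring N9 is bonded to N1 and C7, and O2 bridges C7 and C8; N1 and C8 share a double bond as drawn. The product side has two molecules. Two ring bonds are gone, C8-O2 and N9-C7, and cutting them splits the ring into a fragment of C7 and O2 and a fragment of N9, N1 and C8. No pair of atoms is newly joined. The fragment with C7 is carbon dioxide: C7-O2 rises to a double bond, and the carbonyl oxygen is the other partner of C7. The remaining fragment is the open-chain nitrile imine, with C8-N1 drawn triple. N1 bears a positive formal charge there, with bonds to C8 and N9 alone. N9 bears a negative formal charge, with bonds to N1 and the methylene alone.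

All energies are electronic energies in the gas phase; each reaction energy is taken between the separate, relaxed molecules of the two sides; one set of geometries, optimised at B3LYP-D3(BJ)/def2-SVP, serves both levels. This step's reaction energy is 46.2 kcal/mol at B3LYP/def2-SVP and 50.4 kcal/mol at B3LYP-D3(BJ)/def2-SVP; that is a shift of +4.2 kcal/mol. Over 111 counted steps of this class, the median shift is +4.6 kcal/mol and eight of ten fall between +3.9 kcal/mol and +5.1 kcal/mol; this step, one of those counted, lies inside that span. Given a further step of the class, its reaction energy at B3LYP/def2-SVP plus 4.6 kcal/mol stands for the one at B3LYP-D3(BJ)/def2-SVP, give or take 0.7 kcal/mol (how far the span above reaches from its median); the margin tells how well the one level can stand in for the other in this class, not how accurate either is. On this step: 46.2 kcal/mol plus 4.6 kcal/mol gives 50.8 kcal/mol, where B3LYP-D3(BJ)/def2-SVP gives 50.4 kcal/mol, 0.4 kcal/mol away, inside the margin.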